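For the step `c1(COc2cc(ccc2[CH:6]=[O:7])F)cn(nn1)CCC(C)C.C1CN2[C:8]N(c3ccccc3)N=C2C1.CO>>c1cc(ccc1)-[n+]1[c:8](n2c(n1)CCC2)[C@H:6](c1c(OCc2cn(CCC(C)C)nn2)cc(cc1)F)[O-:7].CO`, which bonds change, what does the transition state look like, and what is the barrier?

C6-C8 has to form, and it is the one bond drawn as new; no bond is drawn as breaking. C6-O7 falls to a single bond, and O7 carries a negative formal charge in the product. The drawing shows an addition of an N-heterocyclic carbene to an aldehyde, with methanol beside the oxygen.

C6 is the aldehyde carbon of the substrate. It bears one hydrogen and sits on a benzene ring; the neighbouring ring carbon carries an ether oxygen, linked through a methylene group to a triazole ring, and the ring position opposite C6 carries a fluorine. C8 is the carbene carbon of the phenyltriazolylidene and stands between two ring nitrogens: one bears the phenyl group, the other belongs to both rings of the fused system. Both of those rings are five-membered. In the product, the nitrogen bearing the phenyl group has a positive formal charge, and methanol appears unchanged on both sides.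

How close are C6 and C8 in the transition state? The optimised structure has C6-C8 of length 1.99 Å in the transition state, against C6-C8 measuring 1.53 Å at the product end of the path. For the next numbers, the bond orders are of Wiberg's kind, by GFN2-xTB. What do the two bonds look like in those terms? The transition state shows a C6-C8 bond order of 0.44 in the transition structure and a C6-O7 bond order of 1.51.

Two questions remain: how large is the barrier, and where does the energy of the products lie? For the energies, counting starts at the minimum at the start of the path, in gas-phase electronic energy; at the reactant end the molecules form a single complex. The energies and coordinates rest on the neural network potential OrbMol v2. The potential approximates ωB97M-V/def2-TZVPD. A small network taught on related steps at the potential's target DFT level corrected each electronic energy. The computation gives a barrier that comes to 7.5 kcal/mol. The computed balance of the step is a reaction energy that comes to -1.9 kcal/mol between the two end minima, with the products still together as one complex. The barrier starts from a single arrangement and conformer of the partners, and a lower one may exist. The drawing leaves out a hydrogen bond from a hydroxyl hydrogen of the methanol to O7, present at all three points.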